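Look at the reacting atoms as drawn, and at what sits on each of them. In `[CH:8]#[N+:6][NH-:7]` the chain runs C8, N6, N7: C8 carries one hydrogen, N6 carries the formal plus charge, and N7 carries one hydrogen and the formal minus charge. In `C[C:1]#[C:5]c1cccc(C(F)(F)F)c1` the triple bond joins C1 and C5. C1 bears a methyl group, and C5 bears a benzene ring with a trifluoromethyl group in the meta position.

What do the two partners make? They make `C[c:1]1[nH:7][n:6][cH:8][c:5]1-c1cccc(C(F)(F)F)c1`, a five-membered ring of C1, N7, N6, C8 and C5. Its methyl group stands on C1, its substituted benzene ring stands on C5, and N7 keeps its hydrogen. Two bonds form, C8-C5 and N7-C1.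

As drawn, from left to right, this step is a 1,3-dipolar cycloaddition of a nitrile imine to an alkyne.

Where does the saddle point of this step come from? It was optimised, with the minima on both sides, at B3LYP-D3(BJ)/def2-SVP, and every other level you meet here is a single point on those geometries. Two questions are open. What does each single point do to the barrier? And how high does the barrier stand at each level?

Before any energy, one convention: unless the sentence names something else, read every energy as electronic energy at B3LYP-D3(BJ)/def2-SVP in the gas phase and every barrier as measured from the complex of the two partners.

Take the shifts one at a time. Going from B3LYP-D3(BJ)/def2-SVP to B3LYP/6-31G(d)//B3LYP-D3(BJ)/def2-SVP, in electronic energy in the gas phase, moves the barrier, counted from the complex of the two partners, by 0.5 kcal/mol: the two values count as about the same. Now a new functional: going from B3LYP-D3(BJ)/def2-SVP to PBE0-D3(BJ)/def2-SVP//B3LYP-D3(BJ)/def2-SVP, in electronic energy in the gas phase, moves the barrier, counted from the complex of the two partners, by 0.8 kcal/mol: the two values count as about the same. Stay with that basis set for the next one: going from B3LYP-D3(BJ)/def2-SVP to ωB97X-D/def2-SVP//B3LYP-D3(BJ)/def2-SVP, in electronic energy in the gas phase, raises the barrier, counted from the complex of the two partners, by 2.2 kcal/mol. Now you turn to the other basis set: going from B3LYP-D3(BJ)/def2-SVP to M06-2X/def2-TZVP//B3LYP-D3(BJ)/def2-SVP, in electronic energy in the gas phase, raises the barrier, counted from the complex of the two partners, by 2.2 kcal/mol. One single point remains: going from B3LYP-D3(BJ)/def2-SVP to ωB97M-V/def2-TZVP//B3LYP-D3(BJ)/def2-SVP, in electronic energy in the gas phase, moves the barrier, counted from the complex of the two partners, by 0.8 kcal/mol: the two values count as about the same.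

And the barriers themselves? Your starting point is a barrier of 14.2 kcal/mol above the complex of the two partners, in electronic energy at B3LYP-D3(BJ)/def2-SVP in the gas phase. In the same order, the saddle point then stands at a barrier of 14.7 kcal/mol above the complex of the two partners, in electronic energy at B3LYP/6-31G(d)//B3LYP-D3(BJ)/def2-SVP in the gas phase. Next you have a barrier of 13.4 kcal/mol above the complex of the two partners, in electronic energy at PBE0-D3(BJ)/def2-SVP//B3LYP-D3(BJ)/def2-SVP in the gas phase. Then comes a barrier of 16.4 kcal/mol above the complex of the two partners, in electronic energy at ωB97X-D/def2-SVP//B3LYP-D3(BJ)/def2-SVP in the gas phase. The other basis set brings a barrier of 16.4 kcal/mol above the complex of the two partners, in electronic energy at M06-2X/def2-TZVP//B3LYP-D3(BJ)/def2-SVP in the gas phase. The list closes with a barrier of 15.0 kcal/mol above the complex of the two partners, in electronic energy at ωB97M-V/def2-TZVP//B3LYP-D3(BJ)/def2-SVP in the gas phase.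

Now the reaction energies, level by level, in that same order. The step starts from a -101.2 kcal/mol reaction energy between the minima at the two ends of the path, in electronic energy at B3LYP-D3(BJ)/def2-SVP in the gas phase. Next stands a -99.1 kcal/mol reaction energy between the minima at the two ends of the path, in electronic energy at B3LYP/6-31G(d)//B3LYP-D3(BJ)/def2-SVP in the gas phase. Then you read a -112.2 kcal/mol reaction energy between the minima at the two ends of the path, in electronic energy at PBE0-D3(BJ)/def2-SVP//B3LYP-D3(BJ)/def2-SVP in the gas phase. The following single point has a -110.7 kcal/mol reaction energy between the minima at the two ends of the path, in electronic energy at ωB97X-D/def2-SVP//B3LYP-D3(BJ)/def2-SVP in the gas phase. The other basis set brings a -101.7 kcal/mol reaction energy between the minima at the two ends of the path, in electronic energy at M06-2X/def2-TZVP//B3LYP-D3(BJ)/def2-SVP in the gas phase. The list closes with a -105.2 kcal/mol reaction energy between the minima at the two ends of the path, in electronic energy at ωB97M-V/def2-TZVP//B3LYP-D3(BJ)/def2-SVP in the gas phase.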